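`C[S@:5]([CH2:8][C:9](c1ccco1)=[CH2:3])=[O:7]`

C3-O7 has to be made and C8-S5 has to be broken on the way across `C[S@:5]([CH2:8][C:9](c1ccco1)=[CH2:3])=[O:7]>>C[S:5][O:7][CH2:3][C:9](c1ccco1)=[CH2:8]`.

As drawn, from left to right, this step is a [2,3]-sigmatropic rearrangement of an allylic sulfoxide or selenoxide (the Mislow-Evans type).

What is the molecule on the left? It is a sulfoxide: S5 carries a methyl group, O7 through a double bond, and the methylene carbon C8, and it is drawn as a stereocentre with one set configuration. C8 is bonded to C9, an alkene carbon that also bears a furan ring, attached through the ring carbon next to the ring oxygen. The other alkene carbon, C3, is a methylene end.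

What is the molecule on the right? It is an allylic sulfenate ester. S5 has two neighbours, the methyl carbon and O7, and no stereocentre is drawn there. O7 is bonded to S5 and C3.

What becomes of the bonds that neither form nor break? C9-C8 rises to a double bond, C3-C9 drops to a single bond, and S5-O7 drops to a single bond. C8 is now the methylene end of the alkene.

Both levels are run on one set of geometries, from B3LYP-D3(BJ)/def2-SVP; all energies are electronic energies in the gas phase; reaction energies are differences between the reactant and the product, each at its lowest located minimum.

From B3LYP-D3(BJ)/def2-SVP to ωB97M-V/def2-TZVP this step's reaction energy goes from -10.7 kcal/mol to -0.2 kcal/mol, a shift of +10.5 kcal/mol.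

For this class (139 counted steps), the median shift is +8.8 kcal/mol, with eight of ten between +2.1 kcal/mol and +10.7 kcal/mol; among those counted, this step lies inside that span.

For a further step of this class, add 8.8 kcal/mol to its reaction energy at B3LYP-D3(BJ)/def2-SVP to estimate the one at ωB97M-V/def2-TZVP, with a margin of 6.7 kcal/mol (how far the span above reaches from its median); it is the shift's spread that the margin measures: how near either level comes to the true value is another matter.

This step by the rule: -10.7 kcal/mol plus 8.8 kcal/mol comes to -1.9 kcal/mol; the calculation at ωB97M-V/def2-TZVP has -0.2 kcal/mol, a gap of 1.7 kcal/mol, inside the margin. By experiment, the equilibrium between an allylic sulfoxide and its sulfenate usually lies on the side of the sulfoxide.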